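`[CH3:6][OH:8].C[C@@H](c1ccccc1Cl)[CH:7]=[O:4]>>[CH2:6]=[O:8].C[C@@H](c1ccccc1Cl)[CH2:7][OH:4]`

`[CH3:6][OH:8].C[C@H](c1ccccc1F)[CH:7]=[O:4]>>[CH2:6]=[O:8].C[C@H](c1ccccc1F)[CH2:7][OH:4]`

Each of the two reactions drawn here, read from left to right, is an uncatalysed transfer of two hydrogens from an alcohol to a carbonyl group.

The alcohol is the same in both reactions: methanol, `[CH3:6][OH:8]`, with its carbon C6, its oxygen O8, the carbon-bound hydrogen H6 and the oxygen-bound hydrogen H8. The carbonyl partner is an aldehyde, `C[C@H]([CH:7]=[O:4])c1ccccc1Cl` in the 2-chlorophenyl member and `C[C@@H]([CH:7]=[O:4])c1ccccc1F` in the 2-fluorophenyl member. In each aldehyde, the carbonyl carbon C7 is double-bonded to O4 and attached to a stereogenic carbon that also bears a methyl group, a hydrogen and a benzene ring. In both members, H6 passes from C6 to C7 and H8 passes from O8 to O4: the H6-C6 and O8-H8 bonds break, and the H6-C7 and H8-O4 bonds form. C6-O8 rises to a double bond, and C7-O4 drops to a single bond. The one group that is changed is the halogen on the benzene ring: chlorine in the 2-chlorophenyl member, fluorine in the 2-fluorophenyl member. It stands on the ring carbon next to the one attached to the stereogenic carbon. Three carbons lie between the halogen and C7, which places it further off from the reacting atoms. The products are formaldehyde, `C=O`, and a primary alcohol: `C[C@H](CO)c1ccccc1Cl` in the 2-chlorophenyl member, `C[C@@H](CO)c1ccccc1F` in the 2-fluorophenyl member.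

The zero of both barriers is the separated molecules; the numbers compared are electronic energies in the gas phase; two barriers that lie 1.0 kcal/mol or less apart count as too close to call; the energies at both levels rest on the geometries optimised at B3LYP-D3(BJ)/def2-SVP. The 2-chlorophenyl member comes to a barrier of 20.4 kcal/mol at B3LYP-D3(BJ)/def2-SVP, the 2-fluorophenyl member to one of 21.6 kcal/mol: the two lie 1.2 kcal/mol apart, and the 2-chlorophenyl member has the lower barrier. At ωB97M-V/def2-TZVP, the 2-chlorophenyl member has a barrier of 29.8 kcal/mol and the 2-fluorophenyl member one of 30.2 kcal/mol; with 0.4 kcal/mol between the two, the barriers are too close to call. From B3LYP-D3(BJ)/def2-SVP to ωB97M-V/def2-TZVP the 2-chlorophenyl member's barrier moves by +9.4 kcal/mol and the 2-fluorophenyl member's by +8.6 kcal/mol; the gap between the two, counted as the 2-fluorophenyl member's barrier less the 2-chlorophenyl member's, changes from +1.2 kcal/mol to +0.4 kcal/mol, by 0.8 kcal/mol. For the 250 pairs counted in this class, which 226 reactions make up, the median size of a barrier's move is 9.1 kcal/mol, that of a gap's move 0.4 kcal/mol; 0.8 kcal/mol or less holds for eight of ten gaps; counted over the 136 pairs whose gap is called at B3LYP-D3(BJ)/def2-SVP: the same order at ωB97M-V/def2-TZVP in 101, the other order in none, too close to call in 35; this pair is among those counted. Where a further pair of the class comes in, the gap at ωB97M-V/def2-TZVP is usually found within 0.8 kcal/mol of the gap at B3LYP-D3(BJ)/def2-SVP; against a gap's 0.4 kcal/mol, a barrier's own median move is 9.1 kcal/mol: twice as much or more; what is counted is how the change of level carries through a pair, not the error of either level. This pair's gap moves by 0.8 kcal/mol, within the 0.8 kcal/mol that eight of ten keep; the order of the two is called at B3LYP-D3(BJ)/def2-SVP and too close to call at ωB97M-V/def2-TZVP.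

How often such an estimate holds was counted on some computed cases of the class; for further cases it may hold less often.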